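Which bonds change in the step `C[C:7](C)=[N+:1](c1ccc(Cl)cc1)[BH3-:8]>>C[CH:7](C)[N:1](c1ccc(Cl)cc1)[BH2:8]`, and what barrier does the calculation give for it? On the reacting atoms as drawn, C7 carries two methyl groups and no hydrogen, N1 carries a para-chlorophenyl ring, and B8 carries three hydrogens, H8 among them. The step drawn here, read from left to right, is a hydride shift from boron to carbon in the Lewis adduct of a borane and an imine. The step starts from the Lewis adduct of the borane and the imine, and the B-N bond stays; the saddle point and the path are computed here for that adduct alone, in the gas phase. The reactant has C7 and N1 joined by a double bond, with N1 also bound to B8; the formal charges are plus on N1 and minus on B8. C7 and B8 are both bound to N1, so H8 passes between two neighbours of the same nitrogen. The bond B8-H8 breaks and the bond H8-C7 forms. C7-N1 drops to a single bond. The product carries no formal charge on N1 or B8: C7 now bears the former H8 beside its two methyl groups, which makes an isopropyl group on N1, and B8 is left with two hydrogens. The geometries come from B3LYP-D3(BJ)/def2-SVP; the barriers, electronic energies in the gas phase, count from the reactant at its lowest located minimum. Between B3LYP/def2-SVP and B3LYP-D3(BJ)/def2-SVP this step's barrier moves by -0.2 kcal/mol: from 25.6 kcal/mol to 25.4 kcal/mol. The moves of 108 steps computed alike in its class have the median 0.0 kcal/mol; eight of ten moves range from -0.5 kcal/mol to +0.6 kcal/mol: this step lies inside that span. The class's median move is small, 0.0 kcal/mol, so it is the allowance that counts; the barrier at B3LYP-D3(BJ)/def2-SVP of a next step computed alike is estimated by its barrier at B3LYP/def2-SVP with the class's median added, give or take 0.6 kcal/mol: the sum lay that near in eight of ten or more of the steps counted. The bare distance between this step's two barriers is 0.2 kcal/mol; the median puts the sum at 25.6 kcal/mol, a distance of 0.2 kcal/mol: within the allowance. This step is one of the 108 steps counted.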